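Start with `C[C:2](N)([CH3:6])[CH2:5]N[CH:3]=[CH2:4]` as drawn. C2 is a quaternary carbon that carries an amino group, a plain methyl group, the methyl group C6 with the hydrogen H6, and the methylene C5. C5 is tied through a nitrogen to the vinyl group made of C3 and C4, with C4 as the terminal methylene end. The products are `C[C:2](N)=[CH2:6]` and `N1[CH:3]([CH3:4])[CH2:5]1`, the second a three-membered ring of nitrogen, C3 and C5 that bears a methyl group. To get there, C6-H6 breaks and C2-C5 breaks, while C4-H6 forms and C5-C3 forms. C2-C6 rises to a double bond and C3-C4 drops to a single bond. The six reacting atoms form a ring of six at the transition state.

What would one expect from the structures alone? The forecaster reasoned that the nitrogen next to the vinyl group should make C4 a ready taker of H6. It reasoned that the electrons left at C6 would push toward C2, and that the amino group there would help C2-C5 to loosen. The forecaster thought that closing the small ring would be the least willing part of the whole event, so H6 should be travelling to C4 before C5 draws near to C3. The forecaster judged the step to be energetically costly, and it expected a transition state that lies late for that reason. It also reasoned that the hydrogen shift and the carbon shift would be so far apart in time that the path should run in two stages. The forecaster expected the count of changing bonds, the small ring and the migrating carbon to make the barrier exceed that of ordinary pericyclic reactions.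

Now the path itself. Two conventions come up front: energies are given in electronic energy at B3LYP-D3(BJ)/def2-SVP in the gas phase, unless something else is named, and a barrier is counted from the minimum at the reactant end of the path; and the bond orders are of Wiberg's kind, in the IAO basis and the charges are IAO charges.

Around the middle of the stretch, look at the two carbon-carbon contacts of C5 and at where H6 sits between its two carbons: 51% into the stretch of the path in which the bonds change, the electronic energy at B3LYP-D3(BJ)/def2-SVP in the gas phase stands at 85.1 kcal/mol above the minimum at the reactant end of the path; C4-H6 is 1.85 Å long (bond order 0.10), C5-C3 is 1.92 Å long (0.32), C6-H6 is 1.13 Å long (0.83), C2-C5 is 2.36 Å long (0.47).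

Where is the top of the climb? In the calculation, the transition state lies at 65% of the stretch of the path in which the bonds change. Its height comes out as a barrier of 89.4 kcal/mol in electronic energy above the minimum at the reactant end of the path at B3LYP-D3(BJ)/def2-SVP in the gas phase. A single-point check on the same geometry yields a barrier of 96.4 kcal/mol in electronic energy above the minimum at the reactant end of the path at ωB97M-V/def2-TZVP//B3LYP-D3(BJ)/def2-SVP in the gas phase. On the height, the blind forecast of 60.0 kcal/mol for the barrier in electronic energy above the minimum at the reactant end of the path at B3LYP-D3(BJ)/def2-SVP in the gas phase was 29.4 kcal/mol too low. As to where the top lies, the blind forecast that the transition state would be late does not hold: judged by how far the bond changes have come, the transition state is central.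

Next, the sequence of events. For the hydrogen, along the path C6-H6 and C4-H6 change together. For the carbon that leaves the quaternary centre, along the path C2-C5 changes before C4-H6. The blind forecast that C4-H6 would change before C5-C3 along the path has the numbers leaning against it: they put C5-C3 ahead, though not by enough on every measure for a firm call. Regarding the overall course, the forecast that the path would run in two stages does not hold: along the path the bonds change in one stage.

Finally, look at the product end, where H6 and C5 have their new partners: 98% into the stretch of the path in which the bonds change, the electronic energy at B3LYP-D3(BJ)/def2-SVP in the gas phase stands at 52.7 kcal/mol above the minimum at the reactant end of the path; C4-H6 is 1.10 Å long (bond order 0.88), C5-C3 is 1.57 Å long (0.94), C6-H6 is 1.84 Å long (0.07), C2-C5 is 2.57 Å long (0.03).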